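The bonds that have to be broken and made are read off the labelled reaction `COC(=O)[C@:4]12C[C@H](C=O)[C@H:8]([CH:6]=[CH:9]1)[O:5][C:7]2=O>>COC(=O)[C:4]1=[CH:9][CH:6]=[CH:8][C@@H](C=O)C1.O=[C:7]=[O:5]`. As drawn, from left to right, this step is a retro-Diels-Alder loss of carbon dioxide from the bicyclic adduct of a 2-pyrone and an alkene. The bonds C4-C7 and C8-O5 break, and no pair of atoms that is unbonded in the reactant becomes bonded. The reactant, `COC(=O)[C@:4]12[CH:9]=[CH:6][C@H:8]([O:5][C:7]1=O)[C@@H](C=O)C2`, has C4 and C8 as its bridgeheads, and three bridges of two atoms each connect them. One bridge consists of C9 and C6, two carbons joined by a double bond and each carrying one hydrogen, with C9 attached to C4 and C6 attached to C8. A second bridge consists of C7 and O5: C7 is attached to C4 and carries a carbonyl oxygen, and O5 is attached to C8. The third bridge consists of a methylene group on C4 and a carbon on C8 that carries a formyl group. Outside the bridges, C4 carries a methyl ester group and C8 carries one hydrogen. The two breaking bonds are the attachments of the second bridge, which departs as carbon dioxide, `O=[C:7]=[O:5]`. O5-C7 rises to a double bond. The remaining atoms form `COC(=O)[C:4]1=[CH:9][CH:6]=[CH:8][C@@H](C=O)C1`, a six-membered carbon ring with two double bonds separated by one single bond. C4-C9 rises to a double bond, C6-C8 rises to a double bond, and C9-C6 drops to a single bond. C4 and C8, stereocentres as drawn in the reactant, carry no stereo mark in the product. One set of geometries, optimised at B3LYP-D3(BJ)/def2-SVP, serves both levels; reaction energies are differences between the separate, relaxed molecules of the two sides; all energies are electronic energies in the gas phase. For this step the calculation gives a reaction energy of -15.6 kcal/mol at B3LYP/def2-SVP and of -9.0 kcal/mol at B3LYP-D3(BJ)/def2-SVP: a shift of +6.6 kcal/mol. Over 384 counted steps of this class, the median shift is +6.2 kcal/mol and eight of ten fall between +5.5 kcal/mol and +7.2 kcal/mol; this step is among those counted and lies inside that span. As to a further step of the class, its reaction energy at B3LYP/def2-SVP plus 6.2 kcal/mol stands for the one at B3LYP-D3(BJ)/def2-SVP, give or take 1.0 kcal/mol (how far that span reaches from its median); the margin is on the shift between the two levels alone, not on how accurate either level is. On this step: -15.6 kcal/mol plus 6.2 kcal/mol gives -9.4 kcal/mol; the calculation at B3LYP-D3(BJ)/def2-SVP has -9.0 kcal/mol, 0.4 kcal/mol away, inside the margin.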